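In `C[C:2](F)=[C:3]=O`, C2 carries a methyl group and a fluorine atom and is double-bonded to C3, which is in turn double-bonded to its own oxygen. In `CC(C)[CH:9]=[O:8]`, C9 carries an isopropyl group and a hydrogen and is double-bonded to O8. The whole change reads `C[C:2](F)=[C:3]=O.CC(C)[CH:9]=[O:8]>>CC(C)[C@@H:9]1[C@@:2](C)(F)[C:3](=O)[O:8]1`. Two bonds form, C2-C9 and C3-O8. C2-C3 drops to a single bond, and C9-O8 drops to a single bond. The product `CC(C)[C@H]1OC(=O)[C@]1(C)F` is a four-membered ring with one oxygen in it.

What has to be known before any barrier for this step can be quoted? To begin with, the level at which the structures were found: the saddle point and the minima on both sides were optimised at B3LYP-D3(BJ)/def2-SVP, and each further level here is a single point on those structures. How high is the barrier at that level, and what is the energy of the whole step? What follows is electronic energy at B3LYP-D3(BJ)/def2-SVP in the gas phase wherever nothing else is named, with each barrier counted from the separated molecules. The calculation finds a barrier in electronic energy above the separated molecules at B3LYP-D3(BJ)/def2-SVP in the gas phase that comes to 15.3 kcal/mol. Across the whole step there is a -44.8 kcal/mol reaction energy in electronic energy between the separate, relaxed molecules of the two sides at B3LYP-D3(BJ)/def2-SVP in the gas phase.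

Does that barrier belong to this one level, or does another level return the same number? For B3LYP/def2-SVP, the answer is a barrier in electronic energy above the separated molecules at B3LYP/def2-SVP//B3LYP-D3(BJ)/def2-SVP in the gas phase that comes to 20.6 kcal/mol. For the whole step it yields a -39.0 kcal/mol reaction energy in electronic energy between the separate, relaxed molecules of the two sides at B3LYP/def2-SVP//B3LYP-D3(BJ)/def2-SVP in the gas phase. Going from B3LYP-D3(BJ)/def2-SVP to B3LYP/def2-SVP//B3LYP-D3(BJ)/def2-SVP, in electronic energy in the gas phase, raises the barrier, counted from the separated molecules, by 5.3 kcal/mol.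

What does another functional give on the basis set of the geometry's own level? For ωB97X-D/def2-SVP, the answer is a barrier in electronic energy above the separated molecules at ωB97X-D/def2-SVP//B3LYP-D3(BJ)/def2-SVP in the gas phase that comes to 19.1 kcal/mol. The whole step comes out with a -50.6 kcal/mol reaction energy in electronic energy between the separate, relaxed molecules of the two sides at ωB97X-D/def2-SVP//B3LYP-D3(BJ)/def2-SVP in the gas phase. Going from B3LYP-D3(BJ)/def2-SVP to ωB97X-D/def2-SVP//B3LYP-D3(BJ)/def2-SVP, in electronic energy in the gas phase, raises the barrier, counted from the separated molecules, by 3.8 kcal/mol.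

Two levels remain, and both use another basis set as well. What does PBE0-D3(BJ)/def2-TZVP say? Its single point brings a barrier in electronic energy above the separated molecules at PBE0-D3(BJ)/def2-TZVP//B3LYP-D3(BJ)/def2-SVP in the gas phase that comes to 15.6 kcal/mol. Over the whole step it brings a -48.6 kcal/mol reaction energy in electronic energy between the separate, relaxed molecules of the two sides at PBE0-D3(BJ)/def2-TZVP//B3LYP-D3(BJ)/def2-SVP in the gas phase. Going from B3LYP-D3(BJ)/def2-SVP to PBE0-D3(BJ)/def2-TZVP//B3LYP-D3(BJ)/def2-SVP, in electronic energy in the gas phase, moves the barrier, counted from the separated molecules, by 0.3 kcal/mol, which counts as about the same.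

And ωB97M-V/def2-TZVP, the last one? Here the saddle point stands at a barrier in electronic energy above the separated molecules at ωB97M-V/def2-TZVP//B3LYP-D3(BJ)/def2-SVP in the gas phase that comes to 20.6 kcal/mol. The two sides are separated by a -46.7 kcal/mol reaction energy in electronic energy between the separate, relaxed molecules of the two sides at ωB97M-V/def2-TZVP//B3LYP-D3(BJ)/def2-SVP in the gas phase. Going from B3LYP-D3(BJ)/def2-SVP to ωB97M-V/def2-TZVP//B3LYP-D3(BJ)/def2-SVP, in electronic energy in the gas phase, raises the barrier, counted from the separated molecules, by 5.4 kcal/mol.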